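Bonds to make and break, by their labels, in `COC(=O)O[C@@H]1C[C@H:3]2[C:7](C(=O)OC)=[CH:8][C@@H:6]1[C:1](=O)[O:5]2>>COC(=O)O[C@@H]1C[CH:3]=[C:7](C(=O)OC)[CH:8]=[CH:6]1.O=[C:1]=[O:5]`. The step drawn here, read from left to right, is a retro-Diels-Alder loss of carbon dioxide from the bicyclic adduct of a 2-pyrone and an alkene.

Two bonds break: C6-C1 and C3-O5. No pair of atoms that is unbonded on the left is bonded on the right. What the drawing makes are double bonds between atoms already joined: C6-C8 rises to a double bond, C7-C3 rises to a double bond, and O5-C1 rises to a double bond. C8-C7 drops to a single bond.

The left side is one molecule, a bridged bicycle. Its six-membered carbocycle holds C3, C7, C8 and C6, and a lactone bridge of two atoms spans C3 and C6. In that bridge C1 is the carbonyl carbon and O5 the ring oxygen.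

The right side is two molecules. One is carbon dioxide, made up of C1, O5 and the carbonyl oxygen of the lactone. The other is the remaining carbocycle, now a cyclohexadiene with a conjugated diene running from C3 through C7 and C8 to C6.

C7 carries a methyl ester group, attached through its carbonyl carbon. C3 and C6 each carry one hydrogen; they are stereocentres on the left and alkene carbons on the right. The methyl carbonate group sits on the ring carbon next to C6, bonded through oxygen.

Everything here is at B3LYP-D3(BJ)/def2-SVP in the gas phase, the geometries and harmonic frequencies too; for both reaction energies the reactant side's energy is taken off the product side's: a difference between the separate, relaxed molecules of the two sides; throughout this class one molecule becomes two; 298.15 K, every species an ideal gas at 1 atm. A correction of -15.3 kcal/mol leads from this step's reaction energy of -3.2 kcal/mol in electronic energy to -18.5 kcal/mol in free energy. One molecule ends as two, so vibration has turned into free motion: the entropy term alone comes to -12.9 kcal/mol; the remaining -2.4 kcal/mol of the correction comes from zero-point energy and thermal enthalpy. Over all 8,144 computed steps in which one molecule becomes two, whatever their class, none larger than 24 non-hydrogen atoms, the middle one of the corrections is -15.1 kcal/mol; four in five stay between -17.1 kcal/mol and -13.3 kcal/mol; for a step whose class is not counted, that gives: electronic reaction energy less 15.1 kcal/mol, margin 2.0 kcal/mol. The margin is too narrow for some kinds of splitting, though, which take off about 18 kcal/mol. Among 384 counted steps of this class the median correction is -15.2 kcal/mol; -15.6 kcal/mol to -14.8 kcal/mol holds four in five; this step lies inside that range. The finer rule puts the reaction energy in free energy of a further step of the class at its electronic reaction energy less 15.2 kcal/mol, margin 0.4 kcal/mol, as far as that range reaches from the median; such a margin covers the correction alone and says nothing of how accurate either reaction energy is. For this step the count of molecules alone leads to -18.3 kcal/mol, the calculation to -18.5 kcal/mol: a gap of 0.2 kcal/mol, inside the count's margin of 2.0 kcal/mol. By the class's median, -3.2 kcal/mol less 15.2 kcal/mol, the estimate for this step is -18.4 kcal/mol: a gap of 0.1 kcal/mol to the computed -18.5 kcal/mol, inside the class's margin of 0.4 kcal/mol; of the two the class's rule lands nearer.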